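Start with the drawing, before any energy: `CC[N+:9](=[CH2:5])[O-:4].C/[CH:3]=[CH:8]/[N+](=O)[O-]>>CC[N:9]1[CH2:5][C@H:8]([N+](=O)[O-])[C@@H:3](C)[O:4]1`. What do you see on the reacting atoms? N9 carries the ethyl group and the positive charge, O4 carries the negative charge, and C5 is a bare methylene end. Across from them stands an alkene with a methyl group on C3 and a nitro group on C8. Call this the nitro member. Now the methyl member: `CC[N+:9](=[CH2:5])[O-:4].C/[CH:8]=[CH:3]/C>>CC[N:9]1[CH2:5][C@@H:8](C)[C@H:3](C)[O:4]1`. The dipole is the same, C3 still has its methyl group, and C8 now bears a methyl group where the nitro group stood. In both reactions C5-C8 forms and O4-C3 forms. The one change sits directly on C8, an atom that gains a bond.

What should a nitro group do there? The forecaster reasoned that it would lower the empty orbital of the alkene. It thought the filled orbital of the dipole would then meet that empty orbital across a small gap. It expected a large orbital gap and more distortion for the methyl member. The forecaster concluded that the nitro member would have the lower barrier. It guessed the size of the gap as well.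

Here the level is ωB97M-V/def2-TZVP//B3LYP-D3(BJ)/def2-SVP in the gas phase, energies are told in electronic energy and a barrier is measured from the separated molecules, save where something else is named. Where a member can go endo or exo, its exo transition state is the one taken; the endo paths are not compared here. As for the order of the two members, the blind forecast that the nitro member would have the lower barrier holds: the barrier in electronic energy above the separated molecules at ωB97M-V/def2-TZVP//B3LYP-D3(BJ)/def2-SVP in the gas phase for the methyl member, 16.6 kcal/mol, is higher than that for the nitro member, 7.7 kcal/mol. In the calculation, the barrier in electronic energy above the separated molecules at ωB97M-V/def2-TZVP//B3LYP-D3(BJ)/def2-SVP in the gas phase of the nitro member lies 8.9 kcal/mol below that of the methyl member. On the size of that gap, the blind forecast of 5.0 kcal/mol for the gap by which the nitro member would lie below the other, both barriers taken in electronic energy above the separated molecules at ωB97M-V/def2-TZVP//B3LYP-D3(BJ)/def2-SVP in the gas phase, came out 3.9 kcal/mol too small.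

Now look at each transition state and take the bonds one at a time. By bond order is meant the Wiberg bond order in the IAO basis, at B3LYP-D3(BJ)/def2-SVP. Which bond touches the varied group directly? That is C5-C8, the new bond at C8. In the optimised structures, the share of its change in bond order that C5-C8 has made at the transition state of the nitro member, 34%, is smaller than that at the transition state of the methyl member, 40%. And the new bond at the other alkene carbon, O4-C3? Here the share of its change in bond order that O4-C3 has made at the transition state of the methyl member, 35%, is smaller than that at the transition state of the nitro member, 47%. What about the pair of them? The mean share of their change in bond order that the two forming bonds have made at the transition state of the methyl member, 37%, and that at the transition state of the nitro member, 40%, are about the same. How evenly do the two bonds change? The synchronicity at the transition state of the nitro member, 0.84, is smaller than that at the transition state of the methyl member, 0.93. Where on the path does each saddle point stand? The transition state of the methyl member is early, and the transition state of the nitro member is central.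

Where does each step end once the ring has closed? The reaction energy in electronic energy between the separate, relaxed molecules of the two sides at ωB97M-V/def2-TZVP//B3LYP-D3(BJ)/def2-SVP in the gas phase for the nitro member, -33.4 kcal/mol, is higher than that for the methyl member, -35.7 kcal/mol. Back to the barriers for a moment: the barrier in electronic energy above the separated molecules at B3LYP-D3(BJ)/def2-SVP in the gas phase for the nitro member, 2.9 kcal/mol, is lower than that for the methyl member, 11.3 kcal/mol. Does the barrier go along with how far O4-C3 has come at the transition state? In this pair the lower barrier in electronic energy above the separated molecules at ωB97M-V/def2-TZVP//B3LYP-D3(BJ)/def2-SVP in the gas phase goes with the larger share of its change in bond order that O4-C3 has made at the transition state.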